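Azide plus alkyne, notes for later. Starting at the reactant end, there are two molecules: the azide `CC[N:1]=[N+:9]=[N-:2]` and the alkyne `CCCC[C:5]#[CH:6]`. The step as drawn is `CC[N:1]=[N+:9]=[N-:2].CCCC[C:5]#[CH:6]>>CCCC[c:5]1[n:2][n:9][n:1](CC)[cH:6]1`.

The step drawn here, read from left to right, is a 1,3-dipolar cycloaddition of an azide to an alkyne.

Azide: a chain of three nitrogens, N1, N9 and N2, with the ethyl group on N1. As drawn, N9 is double-bonded to each of its two neighbours and carries the formal plus charge, and N2 at the open end of the chain carries the formal minus charge. Alkyne: C5 carries the butyl chain, C6 carries the one hydrogen, and a triple bond joins the two carbons. The product `CCCC[c:5]1[cH:6][n:1](CC)[n:9][n:2]1` has a ring of five atoms. Going round it by the labels: C5, N2, N9, N1, C6, and back to C5. The ethyl group stays on N1, the butyl chain stays on C5, and the hydrogen stays on C6.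

Reading the two sides against each other, two bonds form: N1-C6 and N2-C5. So the nitrogen with the ethyl group ends up on the carbon with the hydrogen, and the open-end nitrogen ends up on the carbon with the butyl chain. Nothing is lost from either molecule: every atom on the left stands in the product.

A convention for these notes: energies are given in electronic energy at B3LYP-D3(BJ)/def2-SVP in the gas phase and a barrier is counted from the complex of the two partners, unless something else is named. Also, the charges are IAO charges and the bond orders are of Wiberg's kind, in the IAO basis.

The pairs to watch are N1 with C6 and N2 with C5. Once 3% of the stretch of the path in which the bonds change lies behind, the electronic energy at B3LYP-D3(BJ)/def2-SVP in the gas phase has come to 13.0 kcal/mol above the complex of the two partners; N1-C6 measures 2.45 Å (bond order 0.08), N2-C5 measures 2.52 Å (0.07).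

Where does the transition state lie? The transition state comes at 29% of the stretch of the path in which the bonds change.

How high is it? The calculation gives a barrier that comes to 18.8 kcal/mol in electronic energy above the complex of the two partners at B3LYP-D3(BJ)/def2-SVP in the gas phase. Right beside it goes a barrier that comes to 23.0 kcal/mol in electronic energy above the complex of the two partners at ωB97M-V/def2-TZVP//B3LYP-D3(BJ)/def2-SVP in the gas phase.

How far have N1-C6 and N2-C5 come at that point? The two forming bonds have made 22% of their change in bond order at the transition state, on average: by that measure (under 40% early, over 60% late) it is early; where it lies on the way, in per cent of the stretch, is another measure.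

Is one of the two ahead there? At the transition state, N1-C6 and N2-C5 are about equally far along.

And along the whole path, do they change together or one after the other? Along the path N1-C6 and N2-C5 change together.

Where does each bond reach its midpoint? N1-C6 is half changed at 54% of the stretch of the path in which the bonds change, and N2-C5 is half changed at 55% of that stretch.

Back to the two pairs of atoms, N1 with C6 and N2 with C5. Once 76% of the stretch of the path in which the bonds change lies behind, the electronic energy at B3LYP-D3(BJ)/def2-SVP in the gas phase has come to 21.2 kcal/mol below the complex of the two partners; N1-C6 measures 1.68 Å (bond order 0.93), N2-C5 measures 1.66 Å (0.96).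

At 76% of that stretch the path is not yet at its end: the energy there lies 49.0 kcal/mol above the minimum at the product end of the path. The whole step has a reaction energy of -70.2 kcal/mol in electronic energy between the minima at the two ends of the path at B3LYP-D3(BJ)/def2-SVP in the gas phase.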